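Let us start at the board with what the forecaster can see and what it cannot. It sees the two structures, the bonds that change, the level and the medium, and it sees no number of the calculation. We draw what it has: `CC(=O)Oc1cccc([C:3]#[N+:8][S-:5])c1.C[CH:4]=[CH2:9]>>CC(=O)Oc1cccc([C:3]2=[N:8][S:5][C@H:4](C)[CH2:9]2)c1`.

The step drawn here, read from left to right, is a 1,3-dipolar cycloaddition of a nitrile sulfide to an alkene.

Partner A is `CC(=O)Oc1cccc([C:3]#[N+:8][S-:5])c1`, which bears C3, S5 and N8, and partner B is `[CH2:9]=[CH:4]C`, which bears C4 and C9.

Let us read the drawing slowly. On the left, C3 carries a triple bond to N8, and N8 is joined to S5, with a formal plus on N8 and a formal minus on S5. C3 is also attached to a benzene ring that has an ester group in the meta position. In the alkene, C4 bears the methyl group and C9 is the methylene end of the double bond. Two bonds form, C3-C9 and S5-C4. C9-C4 drops to a single bond, and C3-N8 is drawn triple on the left and double on the right. The product holds a five-membered ring.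

Now the forecast. The forecaster reasoned that this dipole is high in energy and short-lived. It should therefore add to a simple alkene over a low barrier. The forecaster expected a strongly exothermic step, since the step would consume an unstable dipole and make two sigma bonds. The forecaster expected clear asynchronicity at the saddle point. C3-C9 should be the shorter of the two forming bonds there, since it would be the shorter bond in the product. The forecaster reasoned that S5-C4 would remain quite long, since sulfur would bring long equilibrium bond lengths. With a low barrier and a large exothermicity the transition state should lie early, and its forming bonds should still be well stretched.

We turn to the calculation and to the saddle point itself. The structure at the top of the path has a single imaginary frequency of 330i cm-1, and along the path the bonds change in one stage.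

Take the carbon-carbon bond to begin with. The new ring ends up with C3-C9 measuring 1.52 Å at the product end of the path, and the saddle point has C3-C9 measuring 2.25 Å at the transition state. The forecast of 2.20 Å for C3-C9 is 0.05 Å shorter than the calculated value and counts as a hit.

Now we go over to the sulfur. The path closes with S5-C4 measuring 1.87 Å at the product end of the path, while the saddle point shows S5-C4 measuring 2.83 Å at the transition state. The forecast of 2.55 Å for S5-C4 is 0.28 Å shorter than the calculated value.

Lengths of two different kinds of bond are awkward to compare, and we would like a common scale. How far have the bonds come? Bond orders are Wiberg bond orders in the IAO basis and charges are IAO charges, at B3LYP-D3(BJ)/def2-SVP. The bond order of C3-C9 at the transition state, 0.28, is larger than that of S5-C4, 0.22. On the way to the product, C3-C9 has covered 28% of the way to its product bond order at the transition state, and S5-C4 has covered 23% of the way to its product bond order. The two bonds that carry the old multiple bonding show a C3-N8 bond order of 2.12 and a C9-C4 bond order of 1.67. On average the two forming bonds stand at 26% of their change in bond order. The blind forecast that the transition state would be early holds: the saddle point is early.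

Which motion carries the system over the saddle? Of the stretching of the two forming bonds in the imaginary mode, C3-C9 makes up 75%.

Let us look at the charges on the dipole. At S5 we start from a charge of -0.09 e on S5 at the reactant end of the path and arrive at a charge of 0.01 e on S5 at the transition state. At C3 the path starts with a charge of 0.11 e on C3 at the reactant end of the path, and the saddle point has a charge of 0.11 e on C3 at the transition state.

Then come the frontier orbitals of the two partners. The gap from the HOMO of partner A to the LUMO of partner B at B3LYP-D3(BJ)/def2-SVP, 6.2 eV, is larger than the gap from the HOMO of partner B to the LUMO of partner A at B3LYP-D3(BJ)/def2-SVP, 5.0 eV.

Energies are next. Barriers are counted from the separated molecules; unless something else is named they are given in electronic energy, in the gas phase, at ωB97M-V/def2-TZVP//B3LYP-D3(BJ)/def2-SVP. Across the whole step the calculation reaches a reaction energy in electronic energy between the separate, relaxed molecules of the two sides at ωB97M-V/def2-TZVP//B3LYP-D3(BJ)/def2-SVP in the gas phase that comes to -52.9 kcal/mol.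

What does the climb consist of? We split it into distortion and interaction. The 14.2 kcal/mol of electronic energy to distort partner A, the 4.6 kcal/mol of electronic energy to distort partner B and the electronic interaction energy of -14.5 kcal/mol between them add up to the barrier of 4.3 kcal/mol in electronic energy above the separated molecules at B3LYP-D3(BJ)/def2-SVP in the gas phase.

The last entry on the board is the climb at the level we named for our energies. The same saddle point carries a barrier in electronic energy above the separated molecules at ωB97M-V/def2-TZVP//B3LYP-D3(BJ)/def2-SVP in the gas phase that comes to 9.0 kcal/mol. The blind forecast of 11.0 kcal/mol for the barrier in electronic energy above the separated molecules at ωB97M-V/def2-TZVP//B3LYP-D3(BJ)/def2-SVP in the gas phase lies 2.0 kcal/mol over the calculated value and counts as a hit.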